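`C/[N+:3]([CH2-:6])=[CH:1]\C.c1coc(C[C:9]#[CH:8])n1`

Two new bonds have to be made, C1-C9 and C6-C8, and the drawing marks none as broken outright. The reaction as drawn is `C/[N+:3]([CH2-:6])=[CH:1]\C.c1coc(C[C:9]#[CH:8])n1>>C[N:3]1[CH2:6][CH:8]=[C:9](Cc2ncco2)[C@@H:1]1C`. The step drawn here, read from left to right, is a 1,3-dipolar cycloaddition of an azomethine ylide to an alkyne.

In `[CH2-:6]/[N+:3](C)=[CH:1]/C`, N3 carries the positive formal charge and a methyl group. It is double-bonded to C1, which bears a second methyl group, and single-bonded to the methylene carbon C6, which carries the negative formal charge. The three atoms C1, N3 and C6 form the reacting unit of this partner. In `[CH:8]#[C:9]Cc1ncco1`, C9 and C8 are the two alkyne carbons. C8 carries the terminal hydrogen, and C9 bears a methylene group that links it to a five-membered ring holding one oxygen and one nitrogen.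

C1 joins C9 and C6 joins C8, so a ring closes. The ring of the drawn product `C[C@H:1]1[C:9](Cc2ncco2)=[CH:8][CH2:6][N:3]1C` has five atoms: N3, C6, C8, C9 and C1. In that structure C1-N3 drops to a single bond, and C9-C8 goes from the triple bond of the alkyne to the double bond of the ring. The two methyl groups and the substituent on C9 are carried along, and C1 is a stereocentre in the drawn product.

Throughout, the setting, unless another is named: electronic energy, B3LYP-D3(BJ)/def2-SVP, the gas phase, with a barrier measured from the complex of the two partners. Here by bond order is meant the Wiberg bond order in the IAO basis. The atom pairs to watch are C1 with C9 and C6 with C8: the point at 1% of the stretch of the path in which the bonds change has an electronic energy at B3LYP-D3(BJ)/def2-SVP in the gas phase of 0.8 kcal/mol above the complex of the two partners, with 2.82 Å for C1-C9 (bond order 0.07), 2.78 Å for C6-C8 (0.08).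

Where on the path does the transition state lie? The transition state is reached at 20% of the stretch of the path in which the bonds change. How high is the climb to it? The calculation finds a barrier of 1.7 kcal/mol at B3LYP-D3(BJ)/def2-SVP in the gas phase, in electronic energy, above the complex of the two partners. Beside it stands a barrier of 2.7 kcal/mol at ωB97M-V/def2-TZVP//B3LYP-D3(BJ)/def2-SVP in the gas phase, in electronic energy, above the complex of the two partners. How far have the two forming bonds come at that saddle point? At the transition state the two forming bonds stand, on average, at 15% of their change in bond order; under 40% counts as early and over 60% as late, so it is early; the per cent of the stretch measures something else, the place on the way. The path has a single stage.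

The separations of C1 from C9 and of C6 from C8 are the ones to read again near the close of the stretch: the point at 99% of the stretch of the path in which the bonds change has an electronic energy at B3LYP-D3(BJ)/def2-SVP in the gas phase of 65.3 kcal/mol below the complex of the two partners, with 1.70 Å for C1-C9 (bond order 0.91), 1.58 Å for C6-C8 (0.97). The path goes on beyond the point at 99% of that stretch: the energy there is still 12.1 kcal/mol above the minimum at the product end of the path. The step has a -77.4 kcal/mol reaction energy at B3LYP-D3(BJ)/def2-SVP in the gas phase, in electronic energy, between the minima at the two ends of the path.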